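As with any reaction I plan, I start from the drawing: `c1ccc([NH2+:9][BH3-:8])cc1.C1CC1[N:4]=[CH2:5]>>c1ccc([NH:9][BH2:8])cc1.C1CC1[NH:4][CH3:5]`. On the left, N9 carries a phenyl ring, H9 and a further hydrogen, and it is bonded to B8. B8 carries H8 and two further hydrogens. N9 has the formal plus charge and B8 the formal minus charge. In the other molecule, N4 carries a three-membered carbon ring and is double-bonded to C5, a methylene end.

The step drawn here, read from left to right, is a transfer of two hydrogens from an amine borane to an imine. H9 moves from N9 to N4, and H8 moves from B8 to C5. The bonds H9-N9 and B8-H8 break. The bonds H9-N4 and H8-C5 form. C5-N4 drops to a single bond.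

How high is the barrier of this step, and what number does each level give for it? What reaction energy goes with each level? The saddle point and the minima on both sides were optimised at B3LYP-D3(BJ)/def2-SVP, and every other level is a single point on those structures. The level is B3LYP-D3(BJ)/def2-SVP in the gas phase, the energies are given in electronic energy and a barrier is counted from the separated molecules, unless something else is named.

Level after level on the same structures (the saddle point and the minima on both sides, from B3LYP-D3(BJ)/def2-SVP), the barrier in electronic energy above the separated molecules in the gas phase reads 3.9 kcal/mol at B3LYP-D3(BJ)/def2-SVP, 13.2 kcal/mol at B3LYP/6-31G(d), 10.7 kcal/mol at B3LYP/def2-SVP, 10.9 kcal/mol at M06-2X/def2-TZVP, 6.0 kcal/mol at ωB97X-D/def2-SVP and 10.3 kcal/mol at ωB97X-D/def2-TZVP.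

Now the energy of the whole change, from the two molecules on the left to the two on the right. For the level of the geometry, the calculation arrives at a -34.1 kcal/mol reaction energy between the separate, relaxed molecules of the two sides, in electronic energy at B3LYP-D3(BJ)/def2-SVP in the gas phase. Next comes a -33.3 kcal/mol reaction energy between the separate, relaxed molecules of the two sides, in electronic energy at B3LYP/6-31G(d)//B3LYP-D3(BJ)/def2-SVP in the gas phase. Beside that stands a -34.8 kcal/mol reaction energy between the separate, relaxed molecules of the two sides, in electronic energy at B3LYP/def2-SVP//B3LYP-D3(BJ)/def2-SVP in the gas phase. Then there is a -34.4 kcal/mol reaction energy between the separate, relaxed molecules of the two sides, in electronic energy at M06-2X/def2-TZVP//B3LYP-D3(BJ)/def2-SVP in the gas phase. The last two entries are a -36.6 kcal/mol reaction energy between the separate, relaxed molecules of the two sides, in electronic energy at ωB97X-D/def2-SVP//B3LYP-D3(BJ)/def2-SVP in the gas phase and a -34.2 kcal/mol reaction energy between the separate, relaxed molecules of the two sides, in electronic energy at ωB97X-D/def2-TZVP//B3LYP-D3(BJ)/def2-SVP in the gas phase.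

Back to the barrier, with each level now set against the level of the geometry. Going from B3LYP-D3(BJ)/def2-SVP to B3LYP/6-31G(d)//B3LYP-D3(BJ)/def2-SVP, in electronic energy in the gas phase, raises the barrier, counted from the separated molecules, by 9.3 kcal/mol. Next, going from B3LYP-D3(BJ)/def2-SVP to M06-2X/def2-TZVP//B3LYP-D3(BJ)/def2-SVP, in electronic energy in the gas phase, raises the barrier, counted from the separated molecules, by 7.0 kcal/mol. On the same structures, going from B3LYP-D3(BJ)/def2-SVP to ωB97X-D/def2-SVP//B3LYP-D3(BJ)/def2-SVP, in electronic energy in the gas phase, raises the barrier, counted from the separated molecules, by 2.1 kcal/mol. Then comes the second basis set for that name, and going from B3LYP-D3(BJ)/def2-SVP to ωB97X-D/def2-TZVP//B3LYP-D3(BJ)/def2-SVP, in electronic energy in the gas phase, raises the barrier, counted from the separated molecules, by 6.4 kcal/mol.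

One more number belongs to the level of the geometry itself. At B3LYP-D3(BJ)/def2-SVP, in electronic energy, the D3(BJ) dispersion term lowers the barrier, counted from the separated molecules, by 6.8 kcal/mol.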